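Student: From the drawn structures alone, how high a barrier and what kind of transition state would one give the boat path of this rearrangement?

Tutor: Let us begin where the forecaster began. To the forecaster the step was a shift in which six atoms reorganise in a ring. The structures show what must happen. The reactant `CC(C)(C)O/[CH:4]=[CH:9]/[CH2:5][O:3][C:1](C)=[CH2:7]` goes to the product `CC(C)(C)O[C@@H:4]([CH2:7][C:1](C)=[O:3])[CH:9]=[CH2:5]`. O3-C5 breaks and C7-C4 forms. C1-O3 rises to a double bond while C7-C1 drops to a single bond. C5-C9 rises to a double bond while C9-C4 drops to a single bond. The reacting atoms form a ring of six atoms, and the arrangement asked about is the boat.

The forecaster reasoned that a boat should cost some overlap between the ends of the ring, and it expected this to push the barrier up. The methyl group on C1 was thought to take the barrier down somewhat. In the forecaster's view the tert-butoxy group on C4 would feed electrons into the allyl part, so that the breaking of the carbon-oxygen bond would run ahead of the making of the carbon-carbon bond. The forecaster thought that the same group would also add something to the barrier in a boat. From these opposing effects the forecaster inferred its barrier. For the geometry it reasoned that both changing bonds should be stretched, with the new carbon-carbon contact expected to be the longer of the two. The forecaster judged that advanced breaking and unfinished making would leave the saddle point central.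

Now the calculation, geometry to start with. The optimised saddle point has a single imaginary frequency of 355i cm-1, and the motion belongs to the two bonds named above. Take the new bond: the structure shows C7-C4 measuring 2.48 Å at the transition state, against C7-C4 measuring 1.54 Å at the product end of the path. On this distance, the blind forecast of 2.30 Å for C7-C4 at the transition state was 0.18 Å too short. The other bond starts with O3-C5 measuring 1.43 Å at the reactant end of the path, and the saddle point has O3-C5 measuring 2.08 Å at the transition state. The forecast of 1.95 Å for O3-C5 was 0.13 Å too short, which counts as a hit.

Distances tell only part of how far a bond has come, and bond orders tell the rest. A word on what they mean here: the bond orders are of Wiberg's kind, in the IAO basis and the charges are IAO charges, at B3LYP-D3(BJ)/def2-SVP. The ring at the saddle point carries a C7-C4 bond order of 0.27 at the transition state and an O3-C5 bond order of 0.31. Counted as progress, C7-C4 stands at 27% of its change in bond order, whereas O3-C5 stands at 67% of its change in bond order. Around the rest of the ring one finds a C1-O3 bond order of 1.42 and a C7-C1 bond order of 1.47, then a C5-C9 bond order of 1.51 and a C9-C4 bond order of 1.38. As for the sequence, along the path O3-C5 changes before C7-C4, and along the path the bonds change in one stage. For the pair of bonds, the two forming and breaking bonds have made 47% of their change in bond order on average at the transition state. Regarding where the saddle point lies, the blind forecast that the transition state would be central holds: the saddle point is central.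

What remains is your question about the height. The convention comes before the number: unless something else is named, an energy here is an electronic energy with zero-point energy at ωB97M-V/def2-TZVP on geometries from B3LYP-D3(BJ)/def2-SVP in the gas phase, and a barrier is counted from the reactant at its lowest located minimum. The whole reaction comes with a -18.1 kcal/mol reaction energy in electronic energy with zero-point energy between the separate, relaxed molecules of the two sides at ωB97M-V/def2-TZVP//B3LYP-D3(BJ)/def2-SVP in the gas phase. For the climb through the boat the computed result is a barrier of 31.5 kcal/mol in electronic energy with zero-point energy above the reactant at its lowest located minimum at ωB97M-V/def2-TZVP//B3LYP-D3(BJ)/def2-SVP in the gas phase. Against that number, the blind forecast of 31.0 kcal/mol for the barrier in electronic energy with zero-point energy above the reactant at its lowest located minimum at ωB97M-V/def2-TZVP//B3LYP-D3(BJ)/def2-SVP in the gas phase was 0.5 kcal/mol too low, which counts as a hit.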